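Start with the drawing, `O=Cc1cccc([C:4]#[N+:2][S-:8])c1.CO[CH:1]=[CH2:6]>>CO[C@@H:1]1[S:8][N:2]=[C:4](c2cccc(C=O)c2)[CH2:6]1`. The left-hand molecule holds a chain of three atoms, C4, N2 and S8, with a formal positive charge on N2 and a formal negative charge on S8. C4 carries a benzene ring, and that ring holds a formyl group in the meta position. The second molecule has a carbon-carbon double bond between C1 and C6. C1 carries a methoxy group and one hydrogen, and C6 is a methylene end.

Which atoms are joined on the right that were apart on the left? S8 is bonded to C1, the carbon with the methoxy group, and C4 is bonded to the methylene carbon C6. So C4-C6 forms and S8-C1 forms, in the same step, while C6-C1 drops to a single bond and C4-N2 drops from a triple to a double bond. The product holds a five-membered ring with sulfur and nitrogen as neighbours, and it is drawn with no formal charges. The formyl group and the methoxy group stand unchanged on the right. As drawn, from left to right, this step is a 1,3-dipolar cycloaddition of a nitrile sulfide to an alkene.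

Where do the structures behind the energies come from? The saddle point and the minima on both sides of it were optimised at B3LYP-D3(BJ)/def2-SVP. Every other level below is a single point on those geometries.

How high is the barrier on the way to the ring, and what energy separates the two sides? From here on, barriers are counted from the separated molecules; unless something else is named they are given in electronic energy, in the gas phase, at B3LYP-D3(BJ)/def2-SVP. The calculation finds a 2.9 kcal/mol barrier in electronic energy above the separated molecules at B3LYP-D3(BJ)/def2-SVP in the gas phase. For the whole step there is a reaction energy in electronic energy between the separate, relaxed molecules of the two sides at B3LYP-D3(BJ)/def2-SVP in the gas phase that comes to -44.3 kcal/mol.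

What does PBE0-D3(BJ)/def2-SVP give, with the basis set left as it was? Its single point has a 2.7 kcal/mol barrier in electronic energy above the separated molecules at PBE0-D3(BJ)/def2-SVP//B3LYP-D3(BJ)/def2-SVP in the gas phase. Across the whole step stands a reaction energy in electronic energy between the separate, relaxed molecules of the two sides at PBE0-D3(BJ)/def2-SVP//B3LYP-D3(BJ)/def2-SVP in the gas phase that comes to -53.4 kcal/mol. Set against B3LYP-D3(BJ)/def2-SVP, PBE0-D3(BJ)/def2-SVP//B3LYP-D3(BJ)/def2-SVP moves the barrier, counted from the separated molecules, by 0.2 kcal/mol, which counts as about the same, both in electronic energy in the gas phase.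

And with the basis set exchanged, at PBE0-D3(BJ)/def2-TZVP? The saddle point now stands at a 4.8 kcal/mol barrier in electronic energy above the separated molecules at PBE0-D3(BJ)/def2-TZVP//B3LYP-D3(BJ)/def2-SVP in the gas phase. The two sides of the step are separated by a reaction energy in electronic energy between the separate, relaxed molecules of the two sides at PBE0-D3(BJ)/def2-TZVP//B3LYP-D3(BJ)/def2-SVP in the gas phase that comes to -51.9 kcal/mol. Set against B3LYP-D3(BJ)/def2-SVP, PBE0-D3(BJ)/def2-TZVP//B3LYP-D3(BJ)/def2-SVP raises the barrier, counted from the separated molecules, by 2.0 kcal/mol, both in electronic energy in the gas phase.

One level is left, ωB97X-D/def2-SVP, which returns to the basis set of the optimisation. What does it give for this saddle point? Its single point comes out with a 6.8 kcal/mol barrier in electronic energy above the separated molecules at ωB97X-D/def2-SVP//B3LYP-D3(BJ)/def2-SVP in the gas phase. For the step as a whole it has a reaction energy in electronic energy between the separate, relaxed molecules of the two sides at ωB97X-D/def2-SVP//B3LYP-D3(BJ)/def2-SVP in the gas phase that comes to -50.9 kcal/mol. Set against B3LYP-D3(BJ)/def2-SVP, ωB97X-D/def2-SVP//B3LYP-D3(BJ)/def2-SVP raises the barrier, counted from the separated molecules, by 3.9 kcal/mol, both in electronic energy in the gas phase.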